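What could anyone know here without a calculation? The forecaster saw two structures and the bonds that must change, and it saw no number of any kind. Partner A is `C=N[NH:2]C`, which bears N2 and H2, and partner B is `C[CH2:3][CH:6]=O`, which bears C3 and C6. As drawn, N2 carries H2, and C3 is joined to C6, the carbonyl carbon. Two bonds form, C3-H2 and C6-N2, and two break, N2-H2 and C3-C6. At the transition state the reacting atoms form a ring of four atoms.

What can be reasoned from that alone? The forecaster reasoned that two strong bonds would have to stretch before the new ones paid anything back. It reasoned that H2 would arrive at a poor acceptor, and that the ethyl fragment would offer no stabilizing substituent. The groups present should help only marginally. The forecaster inferred a value for the barrier from these costs. The forecaster expected a central transition state, with four bonds changing in concert. It expected C3-H2 to stand well beyond its final length, and it pictured C6-N2 between a nonbonded contact and the final bond.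

All of this waits on a test, and the test needs agreed terms. Before any energy can be weighed, the convention has to be fixed: energies are given in electronic energy at ωB97M-V/def2-TZVP//B3LYP-D3(BJ)/def2-SVP in the gas phase, unless something else is named, and a barrier is counted from the separated molecules. How high is the pass between the two sides? In the calculation, the barrier in electronic energy above the separated molecules in the gas phase, always with the saddle point and the minima on both sides as optimised at B3LYP-D3(BJ)/def2-SVP, comes to 63.3 kcal/mol at B3LYP-D3(BJ)/def2-SVP, 68.0 kcal/mol at M06-2X/def2-TZVP and 68.7 kcal/mol at ωB97M-V/def2-TZVP. The blind forecast of 70.0 kcal/mol for the barrier in electronic energy above the separated molecules at ωB97M-V/def2-TZVP//B3LYP-D3(BJ)/def2-SVP in the gas phase lies 1.3 kcal/mol over the calculated value and counts as a hit.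

And what does the whole exchange deliver once it is over? Across the step as a whole, the computed result is a reaction energy in electronic energy between the separate, relaxed molecules of the two sides at ωB97M-V/def2-TZVP//B3LYP-D3(BJ)/def2-SVP in the gas phase that comes to -11.1 kcal/mol.

Where, between the two molecules, does the cost of reaching the saddle point sit? The electronic distortion energy of partner B at B3LYP-D3(BJ)/def2-SVP in the gas phase, 65.0 kcal/mol, is larger than that of partner A, 17.6 kcal/mol. Against that stands an electronic interaction energy of -19.2 kcal/mol between the two distorted partners at the transition state at B3LYP-D3(BJ)/def2-SVP in the gas phase.

The energies say nothing yet about the geometry, so the bonds come next, one at a time. For the new bond C3-H2, the optimised structures have C3-H2 at 1.10 Å at the product end of the path and C3-H2 at 1.52 Å at the transition state. The forecast of 1.50 Å for C3-H2 is 0.02 Å shorter than the calculated value and counts as a hit. The other new bond has to be asked about in the same way, and here the structures have C6-N2 at 1.38 Å at the product end of the path and C6-N2 at 1.67 Å at the transition state. The forecast of 1.75 Å for C6-N2 is 0.08 Å longer than the calculated value and counts as a hit. What of the bonds being lost? The bond to hydrogen shows N2-H2 at 1.02 Å at the reactant end of the path and N2-H2 at 1.22 Å at the transition state. The carbon-carbon bond shows C3-C6 at 1.51 Å at the reactant end of the path and C3-C6 at 2.15 Å at the transition state.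

Has electron density moved between the molecules on the way up? For that question, and for the next, the terms need fixing once more: by bond order is meant the Wiberg bond order in the IAO basis, by charge the IAO charge, at B3LYP-D3(BJ)/def2-SVP. At the saddle point, partner A has given up 0.28 e of charge at the transition state, and partner B has taken up 0.28 e of charge at the transition state. Beside that stands the orbital picture, where the gap from the HOMO of partner A to the LUMO of partner B at B3LYP-D3(BJ)/def2-SVP, 5.2 eV, is smaller than the gap from the HOMO of partner B to the LUMO of partner A at B3LYP-D3(BJ)/def2-SVP, 7.2 eV.

One question remains: how far has each bond come at the saddle point? Among the forming bonds, C3-H2 has covered 29% of the way to its product bond order at the transition state, and C6-N2 has covered 55% of the way to its product bond order. Among the breaking bonds, N2-H2 has covered 44% of the way to its product bond order, and C3-C6 has covered 62% of the way to its product bond order. Over the whole set, the four forming and breaking bonds have made 48% of their change in bond order on average. The balance among them is given by a synchronicity of 0.85 at the transition state. The blind forecast that the transition state would be central holds: this is a central transition state.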